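What the forecaster could see was the drawing and nothing more: the starting molecule `[H]/N=C/OCC(N)CO`, the product `NCOC/C(N)=C\O`, the list of bonds that change, and the method to be used. What stayed hidden was every energy, every distance and every bond order of the calculation. With labels, the step is `[H]/[N:6]=[CH:1]/OC[CH:5](N)[CH2:3]O>>N/[C:5](CO[CH2:1][NH2:6])=[CH:3]/O`.

Read off the drawing, two hydrogens move within one molecule. H5 sits on C5, the carbon that carries the amino group. H3 sits on C3, the carbon that carries the hydroxyl group. C1 and N6 are joined by a double bond at the other end of the chain. C5-H5 breaks and C1-H5 forms. C3-H3 breaks and N6-H3 forms. C5-C3 rises to a double bond, and C1-N6 drops to a single bond. The reacting atoms form a ring of six atoms at the transition state.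

The forecaster reasoned that two carbon-hydrogen bonds of a saturated backbone would have to stretch at once, and that the accepting double bond should offer little pull. It thought the amino and hydroxyl groups could lend some support to the emerging double bond, but it mistakenly judged that neither would help a hydride-like shift much, when in fact an amino group's lone pair strongly assists the loss of hydride from the carbon that carries it. A costly climb was therefore expected. The forecaster judged the product to be no more stable than the starting material, so it expected the step to cost energy overall. A saddle point resembling the product was expected to go with that. The forecaster pictured both breaking bonds to hydrogen as considerably stretched there, and it guessed nearly alike lengths for the two.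

Now to the optimised structure, bond by bond. The hydrogen on the amino-bearing carbon starts with C5-H5 at 1.11 Å at the reactant end of the path, and the saddle point has C5-H5 at 1.92 Å at the transition state. On that distance, the forecast of 1.43 Å for C5-H5 was 0.49 Å too short. Its new partner is already close, with C1-H5 at 1.17 Å. The other hydrogen tells a different tale: it begins with C3-H3 at 1.11 Å at the reactant end of the path, and the calculation finds C3-H3 at 1.16 Å at the transition state. The forecast of 1.38 Å for C3-H3 was 0.22 Å too long. The nitrogen waiting for it shows N6-H3 at 1.79 Å.

How far has each bond come? A word on the bookkeeping: the bond orders are of Wiberg's kind, in the IAO basis and the charges are IAO charges, at B3LYP-D3(BJ)/def2-SVP. For the hydrogen leaving C5, C5-H5 stands at 86% of its change in bond order at the transition state, and C1-H5 stands at 83% of its change in bond order. For the hydrogen on C3, C3-H3 stands at 19% of its change in bond order, and N6-H3 stands at 18% of its change in bond order. The backbone bond between the two carbons appears as C5-C3 with a bond order of 1.09. Over the whole set, on average the four forming and breaking bonds stand at 52% of their change in bond order. As to where the saddle point lies, the blind forecast that the transition state would be late does not hold: the transition state is central.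

The sequence of events is also at hand: along the path C5-H5 changes before C3-H3, and along the path N6-H3 lags behind C1-H5. Even so, along the path the bonds change in one stage. The saddle point carries a single imaginary frequency of 419i cm-1.

That leaves the energies, and for these energies are given in electronic energy at M06-2X/def2-TZVP//B3LYP-D3(BJ)/def2-SVP in the gas phase, unless something else is named, and a barrier is counted from the minimum at the reactant end of the path. Between the two ends the calculation gives a reaction energy of 12.8 kcal/mol in electronic energy between the minima at the two ends of the path at M06-2X/def2-TZVP//B3LYP-D3(BJ)/def2-SVP in the gas phase. The climb itself comes out as a 71.8 kcal/mol barrier in electronic energy above the minimum at the reactant end of the path at M06-2X/def2-TZVP//B3LYP-D3(BJ)/def2-SVP in the gas phase. Set against that number, the blind forecast of 52.0 kcal/mol for the barrier in electronic energy above the minimum at the reactant end of the path at M06-2X/def2-TZVP//B3LYP-D3(BJ)/def2-SVP in the gas phase was 19.8 kcal/mol too low.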